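Here is the step, drawn from start to end: `[RhH:3]<-1(<-[C-:2]#[O+])(<-[P](C2CCCCC2)(C2CCCCC2)C2CCCCC2)(<-[CH2:5]=[CH:1]1C/N=C1/NCC(S1)=C)<-[C-]#[O+]>>[Rh:3](<-[P](C1CCCCC1)(C1CCCCC1)C1CCCCC1)(<-[C-]#[O+])(<-[C-:2]#[O+])[C@@H:1](C/N=C1\SC(=C)CN1)[CH3:5]`. The origin of both geometries and energies is OrbMol v2, which is a neural network potential. Begin at the far end of the starting complex, at the methylene standing on a five-membered ring that holds a sulfur and an amine nitrogen. The ring carbon between those two atoms carries an imine nitrogen outside the ring, and a methylene links that imine to C1. C1 and C5 make up the alkene, and it sits side-on at the metal, Rh3. The ligands of Rh3 at the start include tricyclohexylphosphine and two carbon monoxide ligands, and H3 sits there as well. The step is a hydride shift from rhodium to the end carbon of a bound alkene. As drawn, C5-H3 forms, and Rh3-H3 and Rh3-C5 break. In the drawn end, C1 holds Rh3 by a single bond, and C5 has become a methyl group carrying the former H3. This is a single step of the cycle, from a complex taken as already formed. The drawing leaves some questions open. How does the alkene face the metal? How far has H3 travelled at the top of the path, and does Rh3 still hold the alkene there? What happens to C1-C5 along the way? What shape does the moving hydrogen trace? The alkene starts turned across the bond from Rh3 to H3 and must line up on the way. Rh3-H3 passes from 1.56 Å in the reactant form to 1.63 Å at the saddle, and C5-H3 is 1.52 Å at the saddle point and 1.09 Å in the product form. Rh3-C5 comes to 2.27 Å at the transition state, and at the transition state Rh3-C1 stands at 2.16 Å. In the reactant form C1-C5 is 1.39 Å, at the transition state 1.42 Å, in the product form 1.53 Å. The angle C1-Rh3-H3 measures 75° in the transition state, and the angle Rh3-H3-C5 is 92° at the transition state. Rh3-C2 passes from 1.92 Å in the reactant form to 1.98 Å in the transition state. OrbMol v2 imitates ωB97M-V/def2-TZVPD; a small network trained at that level on like steps corrected its electronic energies. Now for the energies. Counting starts at the starting minimum, with gas-phase electronic energy. The path passes over a saddle point 18.4 kcal/mol above the start. One starting conformer lies behind the barrier. Counted from the start, the final form is 3.3 kcal/mol lower. The electronic energies hold no zero-point energy, while a hydrogen moves in this step. Forms with the ligands rearranged were not computed.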